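`[N:9](=[CH:1]/[CH2-:4])/[N+:3](=[CH2:6])[CH3:5]`

Bonds to make and break: C4-C5 to make, C5-N3 to break, in `[N:9](=[CH:1]/[CH2-:4])/[N+:3](=[CH2:6])[CH3:5]>>[N:9](=[CH:1]/[CH2:4][CH3:5])/[N:3]=[CH2:6]`. What changes in this step is this: a carbon-carbon bond forms and a carbon-nitrogen bond breaks; the class of this step holds steps that start from one molecule, taken from a public data set and computed anew, that share one pattern of such changes with it. The class takes in which changing bonds share an atom and leaves out all else in a structure; in size the members go up to 10 non-hydrogen atoms.

The reactant is one open-chain molecule with six non-hydrogen atoms and no ring. It is neutral overall and carries two formal charges: plus on N3, minus on C4. Start at C4, a carbon with two hydrogens and the formal minus. It is singly bonded to C1, which carries one hydrogen and is doubly bonded to N9. N9 has no hydrogen and is singly bonded to N3. N3 has three neighbours: N9, the methyl carbon C5, and the methylene carbon C6, to which it is doubly bonded. The two ends that react, C4 and N3, are linked through C1 and N9, a path of three bonds. C5 is the atom shared by the bond that forms and the bond that breaks: it is bonded to N3 in the reactant and to C4 in the product. In the product the new bond is C4-C5, and C4 now bears two hydrogens, C1 and the methyl carbon C5, an ethyl group on C1. N3 now bears only N9 and C6, and neither N3 nor C4 has a formal charge.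

The two barriers are taken from the minimum at the reactant end of the path; one level serves throughout, B3LYP-D3(BJ)/def2-SVP, for geometries and harmonic frequencies too; free energies are for an ideal gas at 1 atm, 298.15 K; in this class one molecule passes through the saddle point. Three terms lead from the electronic barrier to the free energy of activation: zero-point energy, thermal enthalpy, and minus the temperature times the entropy, each as a change. In free energy the barrier of this step reads 38.2 kcal/mol, in electronic energy 39.8 kcal/mol: they differ by the correction, -1.6 kcal/mol. The class is counted over 135 steps: their median correction is -1.6 kcal/mol, and four in five of them fall between -3.1 kcal/mol and -0.2 kcal/mol; the step told here lies inside that range. A margin of 1.5 kcal/mol around the electronic barrier less 1.6 kcal/mol took in at least four in five of these steps: keep it for a further step. On this step the rule predicts 38.2 kcal/mol, the calculation finds 38.2 kcal/mol, 0.0 kcal/mol away, inside the margin.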